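`COC[C:6]1=[CH:7][CH:2]=[CH:4][C@H:8]1[B:1](OC)OC`

The dimethoxyboryl group sits on C8 in `COC[C:6]1=[CH:7][CH:2]=[CH:4][C@H:8]1[B:1](OC)OC>>COC[C:6]1=[CH:8][C@H:4]([B:1](OC)OC)[CH:2]=[CH:7]1`, where C8 also bears a hydrogen and is the one saturated carbon of the five-membered ring. C8 has two ring neighbours: C6, which carries the methoxymethyl group, and C4, which carries a hydrogen. As drawn, from left to right, this step is a [1,5]-sigmatropic shift of a boryl group around a cyclopentadiene ring. The reactant's double bonds run between C7 and C6 and between C4 and C2, and a single bond joins C2 to C7. Boron, B1, has three bonds, one to C8 and two to the oxygens of its methoxy groups. In this step B1-C8 breaks and B1-C4 forms, so boron ends up on a ring neighbour of its old carbon. C7-C6 drops to a single bond, and C4-C2 drops to a single bond. C8-C6 rises to a double bond, and C2-C7 rises to a double bond. The product's saturated ring carbon is C4, now bearing boron and a hydrogen, and C8 now bears a hydrogen alone. Barriers from the reactant at its lowest located minimum, in electronic energy, in the gas phase, on geometries optimised at B3LYP-D3(BJ)/def2-SVP. This step's barrier reads 18.3 kcal/mol at B3LYP/def2-SVP and 17.8 kcal/mol at B3LYP-D3(BJ)/def2-SVP, a move by -0.5 kcal/mol. Eight of ten of the 61 steps of its class computed alike show a move between -0.9 kcal/mol and +0.8 kcal/mol, with a median of 0.0 kcal/mol: this step lies inside that span. From B3LYP/def2-SVP to B3LYP-D3(BJ)/def2-SVP the class hardly moves in the median, by 0.0 kcal/mol; a next step of this class computed alike is best given the allowance: 0.9 kcal/mol around its barrier at B3LYP/def2-SVP with the median added, which held for eight of ten or more of the counted steps. This step itself: 18.3 kcal/mol at B3LYP/def2-SVP against 17.8 kcal/mol at B3LYP-D3(BJ)/def2-SVP, 0.5 kcal/mol apart; with the median added 18.3 kcal/mol, 0.5 kcal/mol apart: within the allowance. The 61 steps counted include this step.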